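Let me read the structures as drawn. `C[N+:5](C)([O-:3])[CH2:8][C:6]#[C:4]c1ccccc1>>C[N:5](C)[O:3][C:4](c1ccccc1)=[C:6]=[CH2:8]` N5 carries two methyl groups and a formal plus charge. O3 sits on N5 with a formal minus charge. C8 is a methylene between N5 and the alkyne carbon C6. C4, the other alkyne carbon, bears the phenyl ring.

Now the right side. O3 stays bonded to N5, and N5 keeps its two methyl groups. C4-O3 forms. C8-N5 breaks. C6-C8 is single on the left and double on the right. C4-C6 is triple on the left and double on the right. C8 ends as a terminal methylene. The product carries no formal charges.

The step drawn here, read from left to right, is a [2,3] shift of propargylamine N-oxides to O-allenyl hydroxylamines.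

What is open? How high is the saddle point of this step? Which number do I call the barrier? How far does that number move when I change the kind of energy, the level or the medium?

I need a reference before I quote anything. Unless something else is named, an energy here is an electronic energy at ωB97M-V/def2-TZVP on geometries from B3LYP-D3(BJ)/def2-SVP in the gas phase, and a barrier is counted from the reactant at its lowest located minimum. My starting point is a 23.1 kcal/mol barrier in electronic energy above the reactant at its lowest located minimum at ωB97M-V/def2-TZVP//B3LYP-D3(BJ)/def2-SVP in the gas phase.

I go through the kinds of energy one by one. Zero-point energy is the vibrational energy a molecule keeps even in its ground state. With that term in, I have a 21.3 kcal/mol barrier in electronic energy with zero-point energy above the reactant at its lowest located minimum at ωB97M-V/def2-TZVP//B3LYP-D3(BJ)/def2-SVP in the gas phase. Enthalpy comes next, with a 21.2 kcal/mol barrier in enthalpy above the reactant at its lowest located minimum at ωB97M-V/def2-TZVP//B3LYP-D3(BJ)/def2-SVP in the gas phase. Free energy is my next stop, and I write down a 22.1 kcal/mol barrier in free energy (harmonic, 1 atm) above the reactant at its lowest located minimum at ωB97M-V/def2-TZVP//B3LYP-D3(BJ)/def2-SVP in the gas phase. Now the low modes. Their treatment gives a 21.7 kcal/mol barrier in free energy (low modes after Grimme, 1 atm) above the reactant at its lowest located minimum at ωB97M-V/def2-TZVP//B3LYP-D3(BJ)/def2-SVP in the gas phase.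

Then the standard state. The harmonic treatment stands at a 22.1 kcal/mol barrier in free energy (harmonic, 1 M) above the reactant at its lowest located minimum at ωB97M-V/def2-TZVP//B3LYP-D3(BJ)/def2-SVP in the gas phase. The low-mode treatment stands at a 21.7 kcal/mol barrier in free energy (low modes after Grimme, 1 M) above the reactant at its lowest located minimum at ωB97M-V/def2-TZVP//B3LYP-D3(BJ)/def2-SVP in the gas phase.

Now I hold the geometries still and change the level. The barrier in electronic energy above the reactant at its lowest located minimum in the gas phase, always with the saddle point and the minima on both sides as optimised at B3LYP-D3(BJ)/def2-SVP, comes to 13.2 kcal/mol at B3LYP-D3(BJ)/def2-SVP, 15.6 kcal/mol at B3LYP/6-31G(d), 19.1 kcal/mol at ωB97X-D/def2-SVP and 23.1 kcal/mol at ωB97M-V/def2-TZVP. I take the shifts one at a time. With B3LYP-D3(BJ)/def2-SVP as the reference, B3LYP/6-31G(d)//B3LYP-D3(BJ)/def2-SVP gives a barrier, counted from the reactant at its lowest located minimum, that is 2.4 kcal/mol higher, in electronic energy in the gas phase. With B3LYP-D3(BJ)/def2-SVP as the reference, ωB97X-D/def2-SVP//B3LYP-D3(BJ)/def2-SVP gives a barrier, counted from the reactant at its lowest located minimum, that is 5.9 kcal/mol higher, in electronic energy in the gas phase.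

Last comes the medium. I begin with one solvent and its two models. Going from the gas phase to a conductor-like polarizable continuum model of acetonitrile at B3LYP-D3(BJ)/def2-SVP, in electronic energy, raises the barrier, counted from the reactant at its lowest located minimum, by 4.1 kcal/mol. Going from the gas phase to the SMD (solvation model based on density) continuum model of acetonitrile at B3LYP-D3(BJ)/def2-SVP, in electronic energy, raises the barrier, counted from the reactant at its lowest located minimum, by 2.4 kcal/mol. Then the second solvent, again with two models. Going from the gas phase to a conductor-like polarizable continuum model of toluene at B3LYP-D3(BJ)/def2-SVP, in electronic energy, raises the barrier, counted from the reactant at its lowest located minimum, by 2.4 kcal/mol. Going from the gas phase to the SMD (solvation model based on density) continuum model of toluene at B3LYP-D3(BJ)/def2-SVP, in electronic energy, raises the barrier, counted from the reactant at its lowest located minimum, by 1.5 kcal/mol.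

Where does the step lead? I note a reaction energy in electronic energy between the minima at the two ends of the path at B3LYP-D3(BJ)/def2-SVP in the gas phase that comes to -22.0 kcal/mol. I also note a reaction energy in electronic energy between the minima at the two ends of the path at ωB97M-V/def2-TZVP//B3LYP-D3(BJ)/def2-SVP in the gas phase that comes to -15.4 kcal/mol.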